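Seeing `C[n:1]1[n:2][n:3][c:5](-c2ccccc2C2CCC2)[n:8]1>>C[N-:1][N+:8]#[C:5]c1ccccc1C1CCC1.[N:2]#[N:3]`, the forecaster thought first that the ring would be given up before the triple bond of the leaving dinitrogen was complete. The step drawn here, read from left to right, is a loss of dinitrogen from a 2,5-disubstituted tetrazole to a nitrile imine. As drawn, the five-membered ring holds four nitrogen atoms and one carbon atom. N1 carries the methyl group, and C5 carries the aryl ring with its ortho cyclobutyl group. The bonds C5-N3 and N1-N2 break in the same step, and N2 and N3 leave as dinitrogen. The drawn products have a triple bond between N2 and N3 and another between N8 and C5, with N1 still joined to N8.

The forecaster argued that only the developing dinitrogen triple bond and the nitrile imine taking shape could ease the transition state. It reasoned that the aryl group on C5 should help somewhat by conjugating with the nascent carbon-nitrogen triple bond. The forecaster inferred a single figure for the barrier from these considerations. For the geometry, the forecaster reasoned that C5-N3 should stretch further than N1-N2 at the transition state because breaking it would release the dipolar character of the nitrile imine. The forecaster thought that N1-N2 cleavage would have to wait for the N2-N3 contraction. From the two stretched ring bonds and an expected uphill step, the forecaster concluded that the transition state would be late.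

The calculation can now be set beside this reasoning, item by item. From here on, energies are given in electronic energy at ωB97M-V/def2-TZVP//B3LYP-D3(BJ)/def2-SVP in the gas phase, unless something else is named, and a barrier is counted from the minimum at the reactant end of the path. The path runs in one stage. How high, then, is the saddle point between the ring and the two fragments? On the geometries optimised at B3LYP-D3(BJ)/def2-SVP, the saddle point's and those of the minima on both sides, the barrier in electronic energy above the minimum at the reactant end of the path in the gas phase comes to 42.2 kcal/mol at B3LYP-D3(BJ)/def2-SVP, 41.0 kcal/mol at B3LYP/6-31G(d), 47.9 kcal/mol at M06-2X/6-311+G(d,p), 50.2 kcal/mol at M06-2X/6-31G(d) and 49.4 kcal/mol at ωB97M-V/def2-TZVP. The blind forecast of 42.0 kcal/mol for the barrier in electronic energy above the minimum at the reactant end of the path at ωB97M-V/def2-TZVP//B3LYP-D3(BJ)/def2-SVP in the gas phase came out 7.4 kcal/mol too low. The step as a whole carries a 23.6 kcal/mol reaction energy in electronic energy between the minima at the two ends of the path at ωB97M-V/def2-TZVP//B3LYP-D3(BJ)/def2-SVP in the gas phase. Two continuum treatments of the surroundings can be compared with the isolated molecule. Going from the gas phase to the SMD (solvation model based on density) continuum model of toluene at B3LYP-D3(BJ)/def2-SVP, in electronic energy, raises the barrier, counted from the reactant at its lowest located minimum, by 2.5 kcal/mol. Going from the gas phase to the SMD (solvation model based on density) continuum model of acetonitrile at B3LYP-D3(BJ)/def2-SVP, in electronic energy, raises the barrier, counted from the reactant at its lowest located minimum, by 4.0 kcal/mol.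

The geometry comes next, and it starts from the intact ring. The optimised ring has a C5-N3 distance of 1.37 Å at the reactant end of the path, along with an N1-N2 distance of 1.33 Å. The saddle point has a C5-N3 distance of 1.83 Å at the transition state. The forecast of 2.05 Å for C5-N3 came out 0.22 Å too long. The second breaking bond appears there with an N1-N2 distance of 2.11 Å. The forecast of 1.85 Å for N1-N2 came out 0.26 Å too short.

Lengths alone leave open how the electrons are distributed at that geometry, so bond orders and charges are taken up next. For both, charges are IAO charges and bond orders are Wiberg bond orders in the IAO basis, at B3LYP-D3(BJ)/def2-SVP. N1 is the atom that bears the negative formal charge in the drawn nitrile imine, and its computed values can be read as a pair: the ring has a charge of 0.15 e on N1 at the reactant end of the path, and the saddle point has a charge of -0.17 e on N1 at the transition state. The carbon atom stands with a charge of 0.17 e on C5 at the reactant end of the path, and then with a charge of 0.11 e on C5 at the transition state. The departing pair can be read in the same way. N2 has a charge of -0.10 e on N2 at the reactant end of the path, then a charge of -0.05 e on N2 at the transition state. N3 has a charge of -0.22 e on N3 at the reactant end of the path, then a charge of -0.07 e on N3 at the transition state.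

How far have the bonds come at the saddle point? The bond order of N1-N2 at the transition state, 0.35, is smaller than that of C5-N3, 0.51. Elsewhere in the ring, the same structure shows a bond order of 1.86 for C5-N8 at the transition state, and with it a bond order of 2.50 for N2-N3. C5-N3 has made 62% of its change in bond order, and N1-N2 has made 73% of its change in bond order. On average the two breaking bonds stand at 68% of their change in bond order. The calculation also assigns this saddle point a synchronicity of 0.91 at the transition state. On the position along the path, the blind forecast that the transition state would be late holds: the transition state is late.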